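`C[C@H:8]1[CH2:2][C:7](c2ccccc2F)=[N:3]1`

Which bonds have to be made and broken in this reaction, and what does each of C2-C8, C2-C7, N3-C8 and C7-N3 have to do? Here it is as drawn: `C[C@H:8]1[CH2:2][C:7](c2ccccc2F)=[N:3]1>>C/[CH:8]=[N:3]\[C:7](c1ccccc1F)=[CH2:2]`. The step drawn here, read from left to right, is a four-electron ring opening of a 1-azetine.

Take the left side. What do you see? A four-membered ring of C8, C2, C7 and N3, in which the bond between C7 and N3 is double and the other three ring bonds are single. C8 bears a methyl group and one hydrogen, and it is a stereocentre, drawn with a defined configuration. C2 is a methylene carbon, bonded to C8 and C7. C7 carries the aryl group, a phenyl ring with fluorine on the carbon next to the point of attachment. N3 bears no hydrogen and no substituent: its only neighbours are C7 and C8.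

Now count the changes. How many bonds have to break? One: C2-C8 breaks. How many new links between atoms have to be made? None, as the other three bonds already stand in the ring, and they change in order. C2-C7 rises to a double bond, N3-C8 rises to a double bond, and C7-N3 drops to a single bond.

What do you have on the right, then? An open chain running C2, C7, N3, C8, with a methylene end at C2 and the aryl group on C7. C8 now bears the methyl group and its hydrogen in a double bond to N3, and it is a stereocentre no longer. Does any hydrogen change its atom? No: C2 has two hydrogens on both sides, C8 has one on both sides.

B3LYP-D3(BJ)/def2-SVP, gas phase, for energies, geometries and harmonic frequencies alike; in this class one molecule passes through the saddle point, and both barriers count from the reactant at its lowest located minimum. Zero-point energy is what a molecule's vibrations keep at absolute zero; a barrier takes in its change from starting point to saddle point. 39.0 kcal/mol in electronic energy, 37.3 kcal/mol with zero-point energy: a correction of -1.7 kcal/mol. Over 329 counted reactions of the class: a median of -1.8 kcal/mol, -2.1 kcal/mol to -1.5 kcal/mol for four in five. What to try on a further reaction of the class: take off 1.8 kcal/mol, allow a margin of 0.3 kcal/mol; at least four cases in five stayed inside that. 39.0 kcal/mol less 1.8 kcal/mol leaves 37.2 kcal/mol; computed: 37.3 kcal/mol; the gap, 0.1 kcal/mol, lies inside the margin.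

How often such an estimate holds was counted on some computed cases of the class; for further cases it may hold less often.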